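`C[C:2]1(C)[C:7](c2c(F)c(F)c(F)c(F)c2F)=[CH:8][CH2:4][S:1]1(=O)=O`

In the five-membered ring of the reactant, S1 carries two oxygens and is bonded to C2 and C4. C2 bears two methyl groups and is joined to C7, which bears a pentafluorophenyl group and is doubly bonded to C8. C8 holds one hydrogen, and C4, the methylene end of the ring, closes the circuit back to sulfur. The reaction as drawn is `C[C:2]1(C)[C:7](c2c(F)c(F)c(F)c(F)c2F)=[CH:8][CH2:4][S:1]1(=O)=O>>C[C:2](C)=[C:7](c1c(F)c(F)c(F)c(F)c1F)[CH:8]=[CH2:4].O=[S:1]=O`. As drawn, from left to right, this step is a cheletropic loss of sulfur dioxide from a 3-sulfolene to a diene. Two bonds break, C2-S1 and C4-S1, and the sulfur leaves with its two oxygens. In the drawn product C2-C7 rises to a double bond, C8-C4 rises to a double bond, and C7-C8 drops to a single bond.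

The saddle point of this step and the minima on both sides were optimised at B3LYP-D3(BJ)/def2-SVP in the gas phase; every other level discussed here is a single point on those geometries. What this case can show is limited to this one saddle point. Two questions stand open. What does each change of level do to the barrier? And what height does each level assign to it? Here the level is B3LYP-D3(BJ)/def2-SVP in the gas phase, energies are told in electronic energy and a barrier is measured from the reactant at its lowest located minimum, save where something else is named.

The dispersion term comes first. At B3LYP-D3(BJ)/def2-SVP, in electronic energy, the D3(BJ) dispersion term moves the barrier, counted from the reactant at its lowest located minimum, by 0.1 kcal/mol: the two values count as about the same. Next the basis set is exchanged and the functional kept: from B3LYP-D3(BJ)/def2-SVP to B3LYP-D3(BJ)/def2-TZVP//B3LYP-D3(BJ)/def2-SVP the barrier, counted from the reactant at its lowest located minimum, rises by 4.8 kcal/mol; both barriers are in electronic energy in the gas phase. Then the functional is exchanged on the original basis set: from B3LYP-D3(BJ)/def2-SVP to ωB97X-D/def2-SVP//B3LYP-D3(BJ)/def2-SVP the barrier, counted from the reactant at its lowest located minimum, rises by 9.9 kcal/mol; both barriers are in electronic energy in the gas phase. The remaining level exchanges functional and basis set at once: from B3LYP-D3(BJ)/def2-SVP to ωB97X-D/6-311+G(d,p)//B3LYP-D3(BJ)/def2-SVP the barrier, counted from the reactant at its lowest located minimum, rises by 10.8 kcal/mol; both barriers are in electronic energy in the gas phase.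

The heights themselves come in the same sequence. The calculation finds a barrier that comes to 21.5 kcal/mol above the reactant at its lowest located minimum, in electronic energy at B3LYP-D3(BJ)/def2-SVP in the gas phase. Removing the dispersion term leaves a barrier that comes to 21.6 kcal/mol above the reactant at its lowest located minimum, in electronic energy at B3LYP/def2-SVP//B3LYP-D3(BJ)/def2-SVP in the gas phase. With the basis set exchanged, the computed result is a barrier that comes to 26.3 kcal/mol above the reactant at its lowest located minimum, in electronic energy at B3LYP-D3(BJ)/def2-TZVP//B3LYP-D3(BJ)/def2-SVP in the gas phase. With the functional exchanged, the result is a barrier that comes to 31.4 kcal/mol above the reactant at its lowest located minimum, in electronic energy at ωB97X-D/def2-SVP//B3LYP-D3(BJ)/def2-SVP in the gas phase. With both exchanged, it is a barrier that comes to 32.3 kcal/mol above the reactant at its lowest located minimum, in electronic energy at ωB97X-D/6-311+G(d,p)//B3LYP-D3(BJ)/def2-SVP in the gas phase.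

What separates the two sides of the step, taken as relaxed molecules? The same sequence opens with a reaction energy of 9.8 kcal/mol between the separate, relaxed molecules of the two sides, in electronic energy at B3LYP-D3(BJ)/def2-SVP in the gas phase. Removing the dispersion term leaves a reaction energy of 0.8 kcal/mol between the separate, relaxed molecules of the two sides, in electronic energy at B3LYP/def2-SVP//B3LYP-D3(BJ)/def2-SVP in the gas phase. With the basis set exchanged, the computed result is a reaction energy of 11.7 kcal/mol between the separate, relaxed molecules of the two sides, in electronic energy at B3LYP-D3(BJ)/def2-TZVP//B3LYP-D3(BJ)/def2-SVP in the gas phase. With the functional exchanged, the result is a reaction energy of 13.8 kcal/mol between the separate, relaxed molecules of the two sides, in electronic energy at ωB97X-D/def2-SVP//B3LYP-D3(BJ)/def2-SVP in the gas phase. With both exchanged, it is a reaction energy of 12.5 kcal/mol between the separate, relaxed molecules of the two sides, in electronic energy at ωB97X-D/6-311+G(d,p)//B3LYP-D3(BJ)/def2-SVP in the gas phase.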